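The question is how high the barrier stands on each of the two ways in which the azide `COC(=O)[N:4]=[N+:2]=[N-:5]` can add across the double bond of the alkene `C/[CH:6]=[CH:9]\CCC`, and whether the two ways can be told apart.

Start with the groups on the reacting atoms. In the azide the ester group sits on N4, the central nitrogen N2 carries no group, and the terminal nitrogen N5 carries none either. In the alkene C6 and C9 are joined by the double bond, a methyl group sits on C6, a propyl group sits on C9, each of these carbons keeps one hydrogen, and the two alkyl groups stand cis. Each end of the azide can therefore reach either end of the alkene, and that gives a fork with two branches.

Path 1 is drawn as `COC(=O)[N:4]=[N+:2]=[N-:5].CCC/[CH:9]=[CH:6]\C>>CCC[C@@H:9]1[N:5]=[N:2][N:4](C(=O)OC)[C@@H:6]1C`: N4-C6 forms and N5-C9 forms. Path 2 is drawn as `COC(=O)[N:4]=[N+:2]=[N-:5].CCC/[CH:9]=[CH:6]\C>>CCC[C@H:9]1[N:4](C(=O)OC)[N:2]=[N:5][C@H:6]1C`: N4-C9 forms and N5-C6 forms. On either path two bonds form, C6-C9 drops to a single bond and N4-N2 drops to a single bond. Path 1 ends in `CCC[C@@H:9]1[N:5]=[N:2][N:4](C(=O)OC)[C@@H:6]1C` and path 2 in `CCC[C@@H:9]1[C@H:6](C)[N:5]=[N:2][N:4]1C(=O)OC`. Each product is a five-membered ring of three nitrogens and two carbons, with the ester group on the ring nitrogen N4. The products differ in one thing: on path 1 N4 is bonded to the methyl-bearing carbon, and on path 2 to the propyl-bearing carbon.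

The forecaster reasoned that methyl against propyl would be about as small a difference as an alkene could hold. The forecaster reasoned that beyond the first carbon the extra chain would point away from the reacting centres. The forecaster judged that the inductive difference between the two alkyl groups would be minute. It expected that the two transition states would lie essentially on top of each other, and that the two barriers would be the same.

The setting, unless another is named: electronic energy, ωB97M-V/def2-TZVP//B3LYP-D3(BJ)/def2-SVP, the gas phase, with a barrier measured from the separated molecules. Now the barriers. The blind forecast that the two barriers would come out about the same holds: the barrier in electronic energy above the separated molecules at ωB97M-V/def2-TZVP//B3LYP-D3(BJ)/def2-SVP in the gas phase on path 1, 20.3 kcal/mol, and that on path 2, 19.7 kcal/mol, are about the same.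

Next come the two transition states, each with the reacting atoms in a ring of five atoms. For the progress of the forming bonds, the bond orders are of Wiberg's kind, in the IAO basis, at B3LYP-D3(BJ)/def2-SVP. N4-C6 has covered 28% of the way to its product bond order at the transition state of path 1, and N5-C9 has covered 36% of the way to its product bond order. The same questions go to path 2, where N4 meets C9 and N5 meets C6. N4-C9 has covered 29% of the way to its product bond order at the transition state of path 2, and N5-C6 has covered 38% of the way to its product bond order.

Back to the gap between the barriers: in the calculation, the barrier in electronic energy above the separated molecules at ωB97M-V/def2-TZVP//B3LYP-D3(BJ)/def2-SVP in the gas phase of path 2 and that of path 1 lie 0.6 kcal/mol apart, which counts as about the same. Path 2 and path 1 lie too close to name a winner.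

Set the two transition states side by side: the two paths are about the same in the mean share of their change in bond order that the two forming bonds have made and the synchronicity, all at the transition state. As for their place on the path, the transition state is early in both paths.

Next, the ring products measured against the starting molecules. The reaction energy in electronic energy between the separate, relaxed molecules of the two sides at ωB97M-V/def2-TZVP//B3LYP-D3(BJ)/def2-SVP in the gas phase on path 1, -33.6 kcal/mol, and that on path 2, -33.3 kcal/mol, are about the same.

The level used for the geometries gives its own pair of barriers. The barrier in electronic energy above the separated molecules at B3LYP-D3(BJ)/def2-SVP in the gas phase on path 1, 13.0 kcal/mol, and that on path 2, 12.3 kcal/mol, are about the same.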